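`N#Cc1cccc(/[C:5](=[CH:6]/[CH:3]=[CH2:4])[CH:1]=[CH2:8])c1>>N#Cc1cccc([C:5]2=[CH:1][CH2:8][CH2:4][CH:3]=[CH:6]2)c1`

`O=C(C(F)(F)F)/[C:5](=[CH:6]/[CH:3]=[CH2:4])[CH:1]=[CH2:8]>>O=C(C(F)(F)F)[C:5]1=[CH:1][CH2:8][CH2:4][CH:3]=[CH:6]1`

Read from left to right, both reactions drawn here are of one class: each is a 6 pi electrocyclic ring closure.

The single change between the two structures: the group on C5 is a 3-cyanophenyl group in the 3-cyanophenyl member and a trifluoroacetyl group in the trifluoroacetyl member. Everything else in the drawn chain is identical. Each reactant is an open-chain triene, six carbons in a row in the order C8, C1, C5, C6, C3, C4, with double bonds at C1-C8, C6-C5 and C4-C3. C8 and C4 are the two methylene ends. In the 3-cyanophenyl member, C5 carries a benzene ring through one ring carbon, with the cyano group meta to that link. In the trifluoroacetyl member, C5 carries a carbonyl carbon, which in turn carries a trifluoromethyl group.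

Same bond changes in both: C4-C8 forms and closes the ring, and no bond breaks. C1-C8, C4-C3 and C6-C5 each drop to a single bond, while C5-C1 and C3-C6 each rise to a double bond. C5 is an inner atom of the chain: it stands next to C1 and C6, two bonds from C8 and three from C4. Each product is a cyclohexadiene, a six-membered carbon ring with two neighbouring methylene groups and the varied group on a doubly bonded ring carbon.

No lower barrier is named where the two lie within 1.0 kcal/mol; a barrier means, for both members, the height above the reactant at its lowest located minimum; each structure is the one optimised at B3LYP-D3(BJ)/def2-SVP, whatever the level of its energy; electronic energy and the gas phase hold for every barrier here.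

The 3-cyanophenyl member comes to a barrier of 29.2 kcal/mol at M06-2X/def2-TZVP, the trifluoroacetyl member to one of 25.3 kcal/mol; the gap is 3.9 kcal/mol, and the lower barrier is the trifluoroacetyl member's.

At ωB97M-V/def2-TZVP the calculation gives 29.2 kcal/mol for the 3-cyanophenyl member and 25.6 kcal/mol for the trifluoroacetyl member; between the two lies a gap of 3.6 kcal/mol, the trifluoroacetyl member being the lower.

Between M06-2X/def2-TZVP and ωB97M-V/def2-TZVP the two barriers move by 0.0 kcal/mol (the 3-cyanophenyl member) and +0.3 kcal/mol (the trifluoroacetyl member): the gap (the trifluoroacetyl member's barrier less the 3-cyanophenyl member's) goes from -3.9 kcal/mol to -3.6 kcal/mol and so moves by 0.3 kcal/mol.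

With 108 pairs of 88 reactions of this class counted, the same change of level moves a barrier by 0.2 kcal/mol in the median and a pair's gap by 0.3 kcal/mol, sizes without sign; eight of ten gaps move by 0.4 kcal/mol or less; counted over the 64 pairs whose gap is called at M06-2X/def2-TZVP: the same order at ωB97M-V/def2-TZVP in 50, the other order in none, too close to call in 14; this pair is among those counted.

For a further pair of this class, the estimate of the gap at ωB97M-V/def2-TZVP is the gap at M06-2X/def2-TZVP, to within 0.4 kcal/mol in eight cases of ten; a barrier by itself moves by 0.2 kcal/mol in the median, no further than a gap (0.3 kcal/mol); what is counted is how the change of level carries through a pair, not the error of either level.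

Worked on this pair: a move of 0.3 kcal/mol, within the 0.4 kcal/mol that eight of ten keep; the pair's order holds: the trifluoroacetyl member has the lower barrier at M06-2X/def2-TZVP and at ωB97M-V/def2-TZVP.

How often such an estimate holds was counted on some computed cases of the class; for further cases it may hold less often.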